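In `C[C:10]#[N+:6][CH-:1][C:8](F)=[C:4](C)[CH3:9]>>C/[CH:10]=[N:6]/[CH:1]=[C:8](/F)[C:4](C)=[CH2:9]` the bonds to make and break are H9-C10, which forms, and H9-C9, which breaks. The step drawn here, read from left to right, is a [1,6] shift of hydrogen from a methyl group, cis to the dipole on the far carbon of the vinyl group, to the nitrile carbon of a C-vinyl nitrile ylide, giving a 2-azatriene. In the reactant, C10 bears a methyl group and a triple bond to N6, which carries the formal positive charge; C1, which bears one hydrogen and is bonded to N6, carries the formal negative charge. C1 is joined to C8, which bears fluorine and a double bond to C4. C4 holds two methyl groups, and C9 is the carbon of one of them. In the product both formal charges are gone, and C10 bears the former H9 and a double bond to N6. C8-C1 rises to a double bond, C4-C8 drops to a single bond, and C9-C4 rises to a double bond, making C9 a methylene end. As its zero a barrier has the reactant at its lowest located minimum; every barrier here is an electronic energy at B3LYP-D3(BJ)/def2-SVP; a solvent model enters by single points alone, on the geometries optimised in the gas phase. In the gas phase this step's barrier is 13.4 kcal/mol; in a conductor-like polarizable continuum model of toluene it is 13.9 kcal/mol: the change of medium shifts the barrier by +0.5 kcal/mol. In the class as counted, 166 steps, the shift of the barrier has +0.6 kcal/mol as its median and +0.4 kcal/mol to +0.8 kcal/mol as the span of eight in ten; this step, itself not counted, lies within that span. With a further step of the class in view, add 0.6 kcal/mol to its barrier in the gas phase to estimate the one in the conductor-like model of toluene; the margin that goes with the estimate is 0.2 kcal/mol, the span's greatest distance from the median; the margin takes up the spread of the shift: how near a continuum model comes to a real solvent is another matter. Taking this step as the case, 13.4 kcal/mol plus 0.6 kcal/mol is 14.0 kcal/mol, while the conductor-like model of toluene gives 13.9 kcal/mol; the gap, 0.1 kcal/mol, lies inside the margin; had nothing been added, 0.5 kcal/mol would lie between the two.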